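The forecaster thought of charge on seeing the structures. The step in question is `CC(C)c1cc[n:5]cc1.CO[CH2:1][Br:7]>>CO[CH2:1][n+:5]1ccc(C(C)C)cc1.[Br-:7]`. The step drawn here, read from left to right, is a Menshutkin-type alkylation of an azine at nitrogen by an alkyl halide. On the left stand two neutral molecules, and on the right a cation with its positive formal charge on N5 beside a free bromide. Partner A is `CC(C)c1cc[n:5]cc1`, which bears N5, and partner B is `CO[CH2:1][Br:7]`, which bears C1 and Br7. In the drawn structures C1 carries the methoxy oxygen as well as the bromine, N5 belongs to a six-membered ring, and the isopropyl group stands on the ring carbon opposite N5. N5-C1 forms and C1-Br7 breaks in the same step.

The forecaster reasoned that charge would be created along the path. A polar medium should then favour the transition state and the products over the neutral complex of the partners, and that should lower the barrier. The forecaster argued that a lone pair on the oxygen next to C1 would stabilise positive charge arriving at that carbon. Such a substrate should be unusually reactive, and its reactivity should push the barrier down further. The forecaster inferred a single figure for the barrier from these effects. The same oxygen should let C1-Br7 stretch beyond the reach of a simple primary alkyl bromide before much of N5-C1 had formed. The forecaster guessed a distance for each of the two bonds. A strongly favourable step and a substrate stabilised near the cationic limit should place the transition state early along the nitrogen-carbon coordinate. The forecaster judged the transition state early.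

The calculation describes a saddle point with a single imaginary frequency of 207i cm-1, and the path runs in one stage. N5-C1 makes up 47% of the stretching of the two forming and breaking bonds in the imaginary mode, and C1-Br7 makes up 53% of the stretching of the two forming and breaking bonds in the imaginary mode.

Take the new bond at that saddle point. The optimised structure has N5-C1 measuring 2.49 Å at the transition state. The forecast of 2.30 Å for N5-C1 is 0.19 Å shorter than the calculated value. The bond to bromine can be followed from the start of the path: the optimised structures have C1-Br7 measuring 2.07 Å at the reactant end of the path and C1-Br7 measuring 2.55 Å at the transition state. The forecast of 2.60 Å for C1-Br7 is 0.05 Å longer than the calculated value and counts as a hit.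

How far have the two bonds come? The charges are IAO charges and the bond orders are of Wiberg's kind, in the IAO basis, at B3LYP-D3(BJ)/ma-def2-SVP (with p functions on hydrogen). The saddle point carries N5-C1 with a bond order of 0.13 at the transition state and C1-Br7 with a bond order of 0.40. N5-C1 stands at 15% of its change in bond order, and C1-Br7 stands at 53% of its change in bond order. On average the two forming and breaking bonds stand at 34% of their change in bond order. The blind forecast that the transition state would be early holds: the transition state is early. As for the sequence, along the path N5-C1 lags behind C1-Br7, with a synchronicity of 0.44 at the transition state.

The charges of the partners at the saddle point come next. Partner A has given up 0.11 e of charge at the transition state, and partner B has taken up 0.11 e of charge at the transition state. Atom by atom, the bromine has -0.23 e on Br7 at the reactant end of the path and -0.68 e on Br7 at the transition state. The ring nitrogen has -0.34 e on N5 at the reactant end of the path and -0.27 e on N5 at the transition state. The frontier orbitals of the separate partners give a gap of 6.5 eV from the HOMO of partner A to the LUMO of partner B at B3LYP-D3(BJ)/ma-def2-SVP (with p functions on hydrogen) and a gap of 6.7 eV from the HOMO of partner B to the LUMO of partner A at B3LYP-D3(BJ)/ma-def2-SVP (with p functions on hydrogen).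

Energies remain, and their convention needs stating. What follows is electronic energy at ωB97M-V/def2-TZVP on geometries from B3LYP-D3(BJ)/ma-def2-SVP (with p functions on hydrogen) in a conductor-like polarizable continuum model of acetonitrile wherever nothing else is named, with each barrier counted from the complex of the two partners; the geometries were optimised in that medium too. The price of reaching the saddle-point shapes falls on each partner separately. The electronic distortion energy of partner B at B3LYP-D3(BJ)/ma-def2-SVP (with p functions on hydrogen) in a conductor-like polarizable continuum model of acetonitrile, 7.2 kcal/mol, is larger than that of partner A, 0.1 kcal/mol. Against that price stands an electronic interaction energy of -5.9 kcal/mol between the two distorted partners at the transition state at B3LYP-D3(BJ)/ma-def2-SVP (with p functions on hydrogen) in a conductor-like polarizable continuum model of acetonitrile. For the step as a whole the calculation has a -20.5 kcal/mol reaction energy in electronic energy between the minima at the two ends of the path at ωB97M-V/def2-TZVP//B3LYP-D3(BJ)/ma-def2-SVP (with p functions on hydrogen) in a conductor-like polarizable continuum model of acetonitrile. The climb itself comes out as a barrier in electronic energy above the complex of the two partners at ωB97M-V/def2-TZVP//B3LYP-D3(BJ)/ma-def2-SVP (with p functions on hydrogen) in a conductor-like polarizable continuum model of acetonitrile that comes to 8.8 kcal/mol. The blind forecast of 9.0 kcal/mol for the barrier in electronic energy above the complex of the two partners at ωB97M-V/def2-TZVP//B3LYP-D3(BJ)/ma-def2-SVP (with p functions on hydrogen) in a conductor-like polarizable continuum model of acetonitrile lies 0.2 kcal/mol over the calculated value and counts as a hit.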